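How high is the barrier of the step below at each of three levels of theory, and what reaction energy comes with each?

In the reaction as drawn, `Br/[CH:1]=[CH:6]/[CH:2]=[CH2:5].COC(=O)C[CH:7]=[O:3]>>COC(=O)C[C@H:7]1[C@@H:1](Br)[CH:6]=[CH:2][CH2:5][O:3]1`, bromine sits on C1, at one end of the double bond C1-C6. C6 is joined to C2, and C2 carries the double bond to the methylene end, C5. In the second molecule, the aldehyde carbon C7 carries a methylene group that leads on to the methyl ester group, and O3 is the aldehyde oxygen. Reading across the arrow, C1-C7 forms and C5-O3 forms, so two bonds form and a ring closes. C1-C6 drops to a single bond, C2-C5 drops to a single bond, C7-O3 drops to a single bond, and C6-C2 rises to a double bond. The bromine stays on C1 and the ester side chain stays on C7. The step drawn here, read from left to right, is a hetero-Diels-Alder reaction of a diene with a heterodienophile. At the saddle point the reacting atoms form a ring of six atoms, and its shape is endo.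

The saddle point and the minima on both sides were optimised at B3LYP-D3(BJ)/def2-SVP; M06-2X/def2-TZVP and ωB97X-D/def2-TZVP are single points on those structures. What does each single-point level do to the barrier, and how high does the barrier then stand? Here the level is B3LYP-D3(BJ)/def2-SVP in the gas phase, energies are told in electronic energy and a barrier is measured from the separated molecules, save where something else is named.

Take the single points in turn. Set against B3LYP-D3(BJ)/def2-SVP, M06-2X/def2-TZVP//B3LYP-D3(BJ)/def2-SVP raises the barrier, counted from the separated molecules, by 5.9 kcal/mol; both barriers are in electronic energy in the gas phase. The next single point completes the pair: set against B3LYP-D3(BJ)/def2-SVP, ωB97X-D/def2-TZVP//B3LYP-D3(BJ)/def2-SVP raises the barrier, counted from the separated molecules, by 8.5 kcal/mol; both barriers are in electronic energy in the gas phase.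

Now the barriers themselves, level by level: keeping the structures of the saddle point and of the minima on both sides as B3LYP-D3(BJ)/def2-SVP gave them, the barrier in electronic energy above the separated molecules in the gas phase is 17.8 kcal/mol at B3LYP-D3(BJ)/def2-SVP, 23.7 kcal/mol at M06-2X/def2-TZVP and 26.3 kcal/mol at ωB97X-D/def2-TZVP.

What separates the two ends of the step? At the level of the optimisation, the calculation has a reaction energy that comes to -31.4 kcal/mol between the separate, relaxed molecules of the two sides, in electronic energy at B3LYP-D3(BJ)/def2-SVP in the gas phase. The first single point gives a reaction energy that comes to -31.8 kcal/mol between the separate, relaxed molecules of the two sides, in electronic energy at M06-2X/def2-TZVP//B3LYP-D3(BJ)/def2-SVP in the gas phase. The second single point brings a reaction energy that comes to -28.8 kcal/mol between the separate, relaxed molecules of the two sides, in electronic energy at ωB97X-D/def2-TZVP//B3LYP-D3(BJ)/def2-SVP in the gas phase.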